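Start with the groups on the reacting atoms in `C/[N:2]=[N+:5](\C)[N-:7]c1cccc(F)c1.C[C:8]#[CH:9]>>C[N:2]1[N:5](C)[N:7](c2cccc(F)c2)[CH:9]=[C:8]1C`. The step drawn here, read from left to right, is a 1,3-dipolar cycloaddition of an azimine to an alkyne. The azimine is a chain of three nitrogens, and each nitrogen carries one group. N2 at one end has a methyl group, N5 in the middle has a methyl group too, and N7 at the other end has a phenyl ring with a fluorine meta to the point of attachment. As drawn, N2 is double-bonded to N5, N5 carries the formal plus charge and N7 carries the formal minus charge. The other molecule is propyne: C8 is the inner alkyne carbon, with a methyl group on it, and C9 is the end carbon, with one hydrogen on it. The two ends of the nitrogen chain are the atoms that bond to the alkyne. N2, the end with the methyl group, bonds to C8, the carbon with the methyl group, and N2-C8 forms. N7, the end with the aryl group, bonds to C9, and N7-C9 forms. N2-N5 drops to a single bond, and C8-C9 drops to a double bond. The product is a neutral ring of three nitrogens and two carbons, with the methyl groups of N2 and C8 on neighbouring ring atoms and the aryl group of N7 next to the hydrogen of C9. The structures are the gas-phase ones throughout, and a solvent model is laid on them in single-point calculations; one level serves throughout, B3LYP-D3(BJ)/def2-SVP, and the energies are electronic; the zero of every barrier is the separated molecules. The barrier of this step is 14.6 kcal/mol in the gas phase, 16.1 kcal/mol in a conductor-like polarizable continuum model of toluene, and the shift is +1.5 kcal/mol. In the class as counted, 406 steps, the barrier shifts by a median of +2.0 kcal/mol, in eight of ten steps by +0.8 kcal/mol to +3.3 kcal/mol; this step belongs to those counted and lies within that span. Should a further step of the class come up, the barrier in the conductor-like model of toluene is estimated as the one in the gas phase plus 2.0 kcal/mol, the margin being 1.3 kcal/mol (so far does the span reach from its median); the margin is as wide as the shift scatters in the class and says nothing of a model's accuracy; more than half of the median shift is margin here (1.3 kcal/mol of 2.0 kcal/mol): the direction carries to a further step, the size much less so. For the step at hand, 14.6 kcal/mol plus 2.0 kcal/mol gives 16.6 kcal/mol, and the calculation in the conductor-like model of toluene has 16.1 kcal/mol, a distance of 0.5 kcal/mol, inside the margin; had nothing been added, 1.5 kcal/mol would lie between the two.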